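`C[CH:8]([O:1][CH2:7]ON)[CH3:4]`

A: H7-H4 has to form, while C4-H4, C8-O1 and C7-H7 have to break. In the same step, C8-C4 rises to a double bond and C7-O1 rises to a double bond.

B: What goes in and what comes out?

A: In goes `C[CH:8]([CH3:4])[O:1][CH2:7]ON`. Out come three molecules: `[CH2:4]=[CH:8]C`, `NO[CH:7]=[O:1]` and `[H][H]`. H7 comes from C7 and H4 from C4, and the aminooxy group stays on C7.

B: Which structures were optimised, and how?

A: The saddle point and the minima on both sides, all at B3LYP-D3(BJ)/def2-SVP in gas phase. At the saddle point the reacting atoms form a ring of six atoms: H7, H4, C4, C8, O1 and C7. Every other level is a single point on those geometries.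

B: Then I have two questions. How high is the barrier at each level, and how far apart are the numbers?

A: Barriers are counted from the minimum at the reactant end of the path; unless something else is named they are given in electronic energy, in the gas phase, at B3LYP-D3(BJ)/def2-SVP. The calculation gives a 64.9 kcal/mol barrier in electronic energy above the minimum at the reactant end of the path at B3LYP-D3(BJ)/def2-SVP in the gas phase.

B: Take the level with the same basis set next.

A: Its single point yields a 65.8 kcal/mol barrier in electronic energy above the minimum at the reactant end of the path at B3LYP/def2-SVP//B3LYP-D3(BJ)/def2-SVP in the gas phase.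

B: And the two levels with the other basis set?

A: One of them gives a 75.3 kcal/mol barrier in electronic energy above the minimum at the reactant end of the path at M06-2X/def2-TZVP//B3LYP-D3(BJ)/def2-SVP in the gas phase. The other single point comes to a 73.1 kcal/mol barrier in electronic energy above the minimum at the reactant end of the path at ωB97M-V/def2-TZVP//B3LYP-D3(BJ)/def2-SVP in the gas phase.

B: What about the energy between the two ends of the path, in the same order?

A: The optimised structures have a 25.8 kcal/mol reaction energy in electronic energy between the minima at the two ends of the path at B3LYP-D3(BJ)/def2-SVP in the gas phase. Next comes a 25.0 kcal/mol reaction energy in electronic energy between the minima at the two ends of the path at B3LYP/def2-SVP//B3LYP-D3(BJ)/def2-SVP in the gas phase. The third entry is a 28.2 kcal/mol reaction energy in electronic energy between the minima at the two ends of the path at M06-2X/def2-TZVP//B3LYP-D3(BJ)/def2-SVP in the gas phase. The series closes with a 26.6 kcal/mol reaction energy in electronic energy between the minima at the two ends of the path at ωB97M-V/def2-TZVP//B3LYP-D3(BJ)/def2-SVP in the gas phase.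

B: Now back to the barrier. How far does each single point stand from the level of the geometries?

A: Set against B3LYP-D3(BJ)/def2-SVP, B3LYP/def2-SVP//B3LYP-D3(BJ)/def2-SVP moves the barrier, counted from the minimum at the reactant end of the path, by 0.9 kcal/mol, which counts as about the same, both in electronic energy in the gas phase.

B: And the next one?

A: Set against B3LYP-D3(BJ)/def2-SVP, M06-2X/def2-TZVP//B3LYP-D3(BJ)/def2-SVP raises the barrier, counted from the minimum at the reactant end of the path, by 10.4 kcal/mol, both in electronic energy in the gas phase.

B: That leaves one more.

A: Set against B3LYP-D3(BJ)/def2-SVP, ωB97M-V/def2-TZVP//B3LYP-D3(BJ)/def2-SVP raises the barrier, counted from the minimum at the reactant end of the path, by 8.2 kcal/mol, both in electronic energy in the gas phase.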